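Read the groups off the drawing: `C/[CH:5]=[N+:9](/C)[O-:2].C/[CH:8]=[N:7]/C>>C[C@H:5]1[N:9](C)[O:2][N:7](C)[C@@H:8]1C`. Take the left side. C5 carries a methyl group and a hydrogen and is double-bonded to N9, which carries a methyl group of its own and O2. The formal plus charge stands on N9, the formal minus on O2. On the other partner, C8 carries a methyl group and a hydrogen, and N7, at the far end of the double bond, carries a methyl group. Two bonds form: C5-C8 and O2-N7. C5-N9 drops to a single bond, and so does C8-N7. In the product, C5, N9, O2, N7 and C8 make up a five-membered ring.

As drawn, from left to right, this step is a 1,3-dipolar cycloaddition of a nitrone to an imine. This way round is computed here as a rival to the other one; whether partners of these two kinds take it in an experiment is not said here.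

How high is the barrier of this step? Is that one number or several? And what happens to it when you change the kind of energy, the level or the medium?

You need a convention before any number: unless something else is named, an energy here is an electronic energy at ωB97M-V/def2-TZVP on geometries from B3LYP-D3(BJ)/def2-SVP in the gas phase, and a barrier is counted from the separated molecules. On that footing, the calculation finds a 28.2 kcal/mol barrier in electronic energy above the separated molecules at ωB97M-V/def2-TZVP//B3LYP-D3(BJ)/def2-SVP in the gas phase.

Now go through the kinds of energy. Zero-point energy is the vibrational energy that a molecule keeps even at absolute zero. With that term, the step has a 30.2 kcal/mol barrier in electronic energy with zero-point energy above the separated molecules at ωB97M-V/def2-TZVP//B3LYP-D3(BJ)/def2-SVP in the gas phase. What about enthalpy? Here you get a 29.2 kcal/mol barrier in enthalpy above the separated molecules at ωB97M-V/def2-TZVP//B3LYP-D3(BJ)/def2-SVP in the gas phase. And free energy? The step then shows a 43.6 kcal/mol barrier in free energy (harmonic, 1 atm) above the separated molecules at ωB97M-V/def2-TZVP//B3LYP-D3(BJ)/def2-SVP in the gas phase. Treat the low modes differently, and the value is a 43.7 kcal/mol barrier in free energy (low modes after Grimme, 1 atm) above the separated molecules at ωB97M-V/def2-TZVP//B3LYP-D3(BJ)/def2-SVP in the gas phase. Now move the standard state. The harmonic treatment comes to a 41.7 kcal/mol barrier in free energy (harmonic, 1 M) above the separated molecules at ωB97M-V/def2-TZVP//B3LYP-D3(BJ)/def2-SVP in the gas phase. The Grimme treatment comes to a 41.8 kcal/mol barrier in free energy (low modes after Grimme, 1 M) above the separated molecules at ωB97M-V/def2-TZVP//B3LYP-D3(BJ)/def2-SVP in the gas phase.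

Next, keep the geometries and vary the level: on the geometries optimised at B3LYP-D3(BJ)/def2-SVP, the saddle point's and those of the minima on both sides, the barrier in electronic energy above the separated molecules in the gas phase comes to 21.5 kcal/mol at B3LYP-D3(BJ)/def2-SVP, 29.1 kcal/mol at B3LYP/6-31G(d), 26.8 kcal/mol at ωB97X-D/6-311+G(d,p) and 28.2 kcal/mol at ωB97M-V/def2-TZVP. How far do two of these sit from the geometry's own level? Set against B3LYP-D3(BJ)/def2-SVP, B3LYP/6-31G(d)//B3LYP-D3(BJ)/def2-SVP raises the barrier, counted from the separated molecules, by 7.6 kcal/mol, both in electronic energy in the gas phase. For the second comparison, set against B3LYP-D3(BJ)/def2-SVP, ωB97X-D/6-311+G(d,p)//B3LYP-D3(BJ)/def2-SVP raises the barrier, counted from the separated molecules, by 5.3 kcal/mol, both in electronic energy in the gas phase.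

Last, what does a continuum medium do to the climb? Take one solvent with two models. Going from the gas phase to a conductor-like polarizable continuum model of acetonitrile at B3LYP-D3(BJ)/def2-SVP, in electronic energy, raises the barrier, counted from the separated molecules, by 2.8 kcal/mol. With the second model, going from the gas phase to the SMD (solvation model based on density) continuum model of acetonitrile at B3LYP-D3(BJ)/def2-SVP, in electronic energy, raises the barrier, counted from the separated molecules, by 2.2 kcal/mol. Now take another solvent. Going from the gas phase to a conductor-like polarizable continuum model of toluene at B3LYP-D3(BJ)/def2-SVP, in electronic energy, raises the barrier, counted from the separated molecules, by 1.6 kcal/mol. Again with the second model, going from the gas phase to the SMD (solvation model based on density) continuum model of toluene at B3LYP-D3(BJ)/def2-SVP, in electronic energy, raises the barrier, counted from the separated molecules, by 1.9 kcal/mol.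

Where does the step lead?

The step ends with a 7.7 kcal/mol reaction energy in electronic energy between the minima at the two ends of the path at ωB97M-V/def2-TZVP//B3LYP-D3(BJ)/def2-SVP in the gas phase. The path also has a 14.0 kcal/mol reaction energy in electronic energy between the minima at the two ends of the path at B3LYP-D3(BJ)/def2-SVP in the gas phase.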